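`CO[c:6]1[cH:5][cH:3]o[cH:1]1.c1coc(C[CH:2]=[O:8])n1`

How far does the barrier of one step shift when the same saddle point is taken to other levels of theory?

Start with the ring in which the bonds change: at the saddle point the reacting atoms C1, C6, C5, C3, O8 and C2 form a ring of six atoms, in the reaction `CO[c:6]1[cH:5][cH:3]o[cH:1]1.c1coc(C[CH:2]=[O:8])n1>>CO[C:6]1=[CH:5][C@@H:3]2O[C@H:1]1[C@H:2](Cc1ncco1)[O:8]2`. One molecule is `CO[c:6]1[cH:5][cH:3]o[cH:1]1`. Its five-membered ring holds one oxygen, C1 and C3 are the two carbons bonded to that oxygen, and C6, next to C1, carries the methoxy group. The other molecule is `[O:8]=[CH:2]Cc1ncco1`, where C2 and O8 are the carbon and oxygen of the aldehyde group, and a methylene links C2 to the oxazole ring. Two bonds form, C1-C2 and C3-O8. In the drawn product C2-O8 drops to a single bond, C6-C5 rises to a double bond, and C1-C6 and C5-C3 drop to single bonds. The step drawn here, read from left to right, is a hetero-Diels-Alder reaction of a diene with a heterodienophile. The saddle point has the endo shape.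

The saddle point and the minima on both sides were optimised at B3LYP-D3(BJ)/def2-SVP, and each other level below is a single point on those geometries. Three things are open. How high is the barrier at each level? How far does it shift from the value at the level of the optimisation? What is the reaction energy at each?

Energies are given in electronic energy at B3LYP-D3(BJ)/def2-SVP in the gas phase and a barrier is counted from the separated molecules, unless something else is named. For the level of the optimisation, the calculation gives a barrier of 14.0 kcal/mol in electronic energy above the separated molecules at B3LYP-D3(BJ)/def2-SVP in the gas phase. The step as drawn comes with a -2.9 kcal/mol reaction energy in electronic energy between the separate, relaxed molecules of the two sides at B3LYP-D3(BJ)/def2-SVP in the gas phase.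

Take the basis set now. B3LYP-D3(BJ)/6-31G(d) keeps the functional of the optimisation and has another basis set. On those geometries it yields a barrier of 12.6 kcal/mol in electronic energy above the separated molecules at B3LYP-D3(BJ)/6-31G(d)//B3LYP-D3(BJ)/def2-SVP in the gas phase. Beside that stands a -5.3 kcal/mol reaction energy in electronic energy between the separate, relaxed molecules of the two sides at B3LYP-D3(BJ)/6-31G(d)//B3LYP-D3(BJ)/def2-SVP in the gas phase. From B3LYP-D3(BJ)/def2-SVP to B3LYP-D3(BJ)/6-31G(d)//B3LYP-D3(BJ)/def2-SVP the barrier, counted from the separated molecules, falls by 1.4 kcal/mol; both barriers are in electronic energy in the gas phase.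

Now put another functional on that basis set, which is M06-2X/6-31G(d). Here the computed step has a barrier of 14.6 kcal/mol in electronic energy above the separated molecules at M06-2X/6-31G(d)//B3LYP-D3(BJ)/def2-SVP in the gas phase. The two sides are linked by a -11.0 kcal/mol reaction energy in electronic energy between the separate, relaxed molecules of the two sides at M06-2X/6-31G(d)//B3LYP-D3(BJ)/def2-SVP in the gas phase. From B3LYP-D3(BJ)/def2-SVP to M06-2X/6-31G(d)//B3LYP-D3(BJ)/def2-SVP the barrier, counted from the separated molecules, moves by 0.6 kcal/mol: the two values count as about the same; both barriers are in electronic energy in the gas phase.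

Two levels share a third functional and differ in basis set. PBE0-D3(BJ)/def2-SVP opens the pair. On those geometries it returns a barrier of 10.5 kcal/mol in electronic energy above the separated molecules at PBE0-D3(BJ)/def2-SVP//B3LYP-D3(BJ)/def2-SVP in the gas phase. With it comes a -11.0 kcal/mol reaction energy in electronic energy between the separate, relaxed molecules of the two sides at PBE0-D3(BJ)/def2-SVP//B3LYP-D3(BJ)/def2-SVP in the gas phase. From B3LYP-D3(BJ)/def2-SVP to PBE0-D3(BJ)/def2-SVP//B3LYP-D3(BJ)/def2-SVP the barrier, counted from the separated molecules, falls by 3.5 kcal/mol; both barriers are in electronic energy in the gas phase.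

The other member of the pair is PBE0-D3(BJ)/def2-TZVP. On the same geometries it returns a barrier of 13.7 kcal/mol in electronic energy above the separated molecules at PBE0-D3(BJ)/def2-TZVP//B3LYP-D3(BJ)/def2-SVP in the gas phase. The step there carries a -8.2 kcal/mol reaction energy in electronic energy between the separate, relaxed molecules of the two sides at PBE0-D3(BJ)/def2-TZVP//B3LYP-D3(BJ)/def2-SVP in the gas phase. From B3LYP-D3(BJ)/def2-SVP to PBE0-D3(BJ)/def2-TZVP//B3LYP-D3(BJ)/def2-SVP the barrier, counted from the separated molecules, moves by 0.3 kcal/mol: the two values count as about the same; both barriers are in electronic energy in the gas phase.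

One level remains, ωB97M-V/def2-TZVP. On those geometries the step has a barrier of 17.2 kcal/mol in electronic energy above the separated molecules at ωB97M-V/def2-TZVP//B3LYP-D3(BJ)/def2-SVP in the gas phase. Its two sides are separated by a -7.5 kcal/mol reaction energy in electronic energy between the separate, relaxed molecules of the two sides at ωB97M-V/def2-TZVP//B3LYP-D3(BJ)/def2-SVP in the gas phase. From B3LYP-D3(BJ)/def2-SVP to ωB97M-V/def2-TZVP//B3LYP-D3(BJ)/def2-SVP the barrier, counted from the separated molecules, rises by 3.2 kcal/mol; both barriers are in electronic energy in the gas phase.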